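One bond has to be made and two have to be broken in `CCC[CH2:4][CH2:1][O:2][CH:8]=[O:7]>>CCC[CH:4]=[CH2:1].[O:2]=[CH:8][OH:7]`: H4-O7 forms, H4-C4 breaks and C1-O2 breaks. As drawn, from left to right, this step is an ester pyrolysis (syn elimination of an acid from a carboxylic or carbonic ester).

The reactant is pentyl formate, the ester of formic acid with an unbranched chain of five carbons. That chain ends in C1, a methylene carbon that carries the ester oxygen O2. O2 is bonded to the formyl carbon C8, and C8 bears the carbonyl oxygen O7 and one hydrogen, with no alkyl group on it. The neighbour of C1 along the chain is C4, a second methylene carbon; beside H4 it bears one further hydrogen and an unbranched propyl group. The molecule has no ring and no charge, and its one double bond as drawn joins C8 to O7.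

Five bonds separate H4 from O7 as drawn: H4 to C4, C4 to C1, C1 to O2, O2 to C8 and C8 to O7. The atoms along that path, H4, C4, C1, O2, C8 and O7, are the reacting atoms, and at the saddle point they form a ring of six atoms. Each link of the path changes in this one step: beside the two bonds that break, C4-C1 rises to a double bond, O2-C8 rises to a double bond and C8-O7 drops to a single bond. The propyl group and the hydrogen on C8 stand outside the bonds that change. Two molecules result: a terminal alkene, with the propyl group on C4 and a methylene end at C1, and formic acid, in which O2 is the carbonyl oxygen and O7 bears the former H4.

B3LYP-D3(BJ)/def2-SVP, gas phase, for energies, geometries and harmonic frequencies alike; in this class one molecule passes through the saddle point, and both barriers count from the reactant at its lowest located minimum. Zero-point energy is what a molecule's vibrations keep at absolute zero; a barrier takes in its change from starting point to saddle point. This reaction's barrier: 49.2 kcal/mol in electronic energy, 44.3 kcal/mol with zero-point energy; the correction is -4.9 kcal/mol. Over 208 counted reactions of the class: a median of -4.7 kcal/mol, -5.1 kcal/mol to -4.2 kcal/mol for four in five. What to try on a further reaction of the class: take off 4.7 kcal/mol, allow a margin of 0.5 kcal/mol; at least four cases in five stayed inside that. 49.2 kcal/mol less 4.7 kcal/mol leaves 44.5 kcal/mol; computed: 44.3 kcal/mol; the gap, 0.2 kcal/mol, lies inside the margin.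

How often such an estimate holds was counted on some computed cases of the class; for further cases it may hold less often.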